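On seeing `C[C@@H:1]1[CH:2]=[C:8](Cl)[CH2:6][C:7](=O)[O:4]1>>C/[CH:1]=[CH:2]/[C:8](Cl)=[CH2:6].O=[C:7]=[O:4]`, the forecaster thought that the six-membered ring should come apart across two bonds in one event. The step drawn here, read from left to right, is a retro-hetero-Diels-Alder loss of carbon dioxide from a 3,6-dihydro-2-pyranone to a diene.

Reading the drawing, for later me: the ring runs O4, C1, C2, C8, C6, C7 and back to O4. C1 carries the methyl group and the ring oxygen O4. C2 and C8 share the ring double bond, and C8 carries the chlorine. C6 is a methylene between C8 and C7, and C7 is the carbonyl carbon of the ester group. Two bonds break, C6-C7 and C1-O4. C6-C8 rises to a double bond, C2-C1 rises to a double bond, C8-C2 drops to a single bond and O4-C7 rises to a double bond, so C7 and O4 leave as carbon dioxide and the four carbons C1, C2, C8 and C6 end up as a chlorinated diene with the methyl group on C1.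

As to the lengths, the forecaster reasoned that C1-O4 should give way more easily than C6-C7. It reasoned that positive character would build on C1 with help from the methyl group, and that the departing oxygen would take negative character. Breaking the bond that way should be cheaper than stretching C6-C7, which the forecaster judged a plain carbon-carbon bond between a methylene and the ester carbonyl carbon. The forecaster expected both bonds to be clearly stretched at the saddle point, with C1-O4 the longer of the two. The forecaster expected a thermally demanding step, and it reasoned that the gain from diene and carbon dioxide would appear only once both bonds were well stretched. The forecaster concluded that the saddle point should sit midway between the closed ring and the separated fragments, which would make it central.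

Now the calculation, with geometry to begin with. The path has a single stage, and the vibrational analysis gives a single imaginary frequency of 407i cm-1. For the ring carbon-carbon bond the optimised structures have C6-C7 at 1.52 Å at the reactant end of the path, then C6-C7 at 1.74 Å at the transition state. The forecast of 2.05 Å for C6-C7 was 0.31 Å too long. The other breaking bond, on the methyl-bearing carbon, comes with C1-O4 at 1.44 Å at the reactant end of the path, then C1-O4 at 2.22 Å at the transition state. The forecast of 2.20 Å for C1-O4 was 0.02 Å too short, which counts as a hit.

Next question: what does this step cost? What follows is electronic energy at ωB97M-V/def2-TZVP on geometries from B3LYP-D3(BJ)/def2-SVP in the gas phase wherever nothing else is named, with each barrier counted from the minimum at the reactant end of the path. Over the whole step, the balance is a reaction energy in electronic energy between the minima at the two ends of the path at ωB97M-V/def2-TZVP//B3LYP-D3(BJ)/def2-SVP in the gas phase that comes to 1.1 kcal/mol. For the climb itself, on the geometries optimised at B3LYP-D3(BJ)/def2-SVP, the saddle point's and those of the minima on both sides, the barrier in electronic energy above the minimum at the reactant end of the path in the gas phase comes to 34.6 kcal/mol at B3LYP-D3(BJ)/def2-SVP, 39.5 kcal/mol at PBE0-D3(BJ)/def2-SVP, 38.2 kcal/mol at ωB97X-D/6-311+G(d,p), 42.2 kcal/mol at ωB97X-D/def2-SVP and 40.4 kcal/mol at ωB97M-V/def2-TZVP. The blind forecast of 43.0 kcal/mol for the barrier in electronic energy above the minimum at the reactant end of the path at ωB97M-V/def2-TZVP//B3LYP-D3(BJ)/def2-SVP in the gas phase was 2.6 kcal/mol too high.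

Then four shifts of the barrier, kept apart from the numbers above. Going from the gas phase to a conductor-like polarizable continuum model of acetonitrile at B3LYP-D3(BJ)/def2-SVP, in electronic energy, lowers the barrier, counted from the reactant at its lowest located minimum, by 3.0 kcal/mol. Next, going from the gas phase to the SMD (solvation model based on density) continuum model of acetonitrile at B3LYP-D3(BJ)/def2-SVP, in electronic energy, lowers the barrier, counted from the reactant at its lowest located minimum, by 2.2 kcal/mol. Next again, going from the gas phase to a conductor-like polarizable continuum model of toluene at B3LYP-D3(BJ)/def2-SVP, in electronic energy, lowers the barrier, counted from the reactant at its lowest located minimum, by 1.5 kcal/mol. And to close the set, going from the gas phase to the SMD (solvation model based on density) continuum model of toluene at B3LYP-D3(BJ)/def2-SVP, in electronic energy, moves the barrier, counted from the reactant at its lowest located minimum, by 0.8 kcal/mol, which counts as about the same.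

Final question: how far has each bond come, and what does the saddle point look like? By bond order is meant the Wiberg bond order in the IAO basis, by charge the IAO charge, at B3LYP-D3(BJ)/def2-SVP. For the two breaking bonds the calculation has C6-C7 with a bond order of 0.65 at the transition state and C1-O4 with a bond order of 0.25. The three bonds heading for double bonds show C6-C8 with a bond order of 1.24, C2-C1 with a bond order of 1.45 and O4-C7 with a bond order of 1.49. Opposite them stands C8-C2 with a bond order of 1.41. In percentages, C6-C7 stands at 32% of its change in bond order, and C1-O4 stands at 73% of its change in bond order. On average the two breaking bonds stand at 52% of their change in bond order. At the transition state, C6-C7 is less advanced than C1-O4. Of the stretching of the two breaking bonds in the imaginary mode, C6-C7 makes up 56%. The calculation also assigns a synchronicity of 0.61 at the transition state. The blind forecast that the transition state would be central holds: this is a central transition state.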